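I begin with the drawing: `Cl[C:5]1=[C:3](c2ccccn2)[CH2:6][C:1](=[O:9])[CH2:7]1>>[O+:9]#[C-:1].Cl[C:5](=[CH2:7])[C:3](c1ccccn1)=[CH2:6]`. Two bonds have to break, C7-C1 and C6-C1. Both belong to C1, the carbonyl carbon. Once both are gone, C1 and O9 leave as carbon monoxide. C1-O9 is drawn double in the ketone and triple in carbon monoxide.

I check the rest of the ring. It has five atoms: C1, C6, C3, C5 and C7. C5 bears the chlorine. C3 bears the pyridine ring, joined through the carbon next to the ring nitrogen. C5-C3 is the double bond of the ring, and it drops to a single bond. C7-C5 rises to a double bond. C3-C6 rises to a double bond. No bond forms between atoms that were apart. So C6 and C7 end as the methylene ends of an open chain, and I have the diene on the right: four carbons in a row, C7, C5, C3 and C6, with the chlorine and the pyridine ring on the two inner ones.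

The step drawn here, read from left to right, is a cheletropic loss of carbon monoxide from a cyclic ketone to a diene.

Now I fix the geometry. The saddle point and the minima on both sides were optimised at B3LYP-D3(BJ)/def2-SVP. Every other level here is a single point on those structures. Three questions are open. How high is the saddle point above the ketone? How far does that height differ from level to level? And what energy separates the two sides once carbon monoxide has left?

Barriers are counted from the reactant at its lowest located minimum; unless something else is named they are given in electronic energy, in the gas phase, at B3LYP-D3(BJ)/def2-SVP.

I take the differences first, and I start with the dispersion term. At B3LYP-D3(BJ)/def2-SVP, in electronic energy, the D3(BJ) dispersion term lowers the barrier, counted from the reactant at its lowest located minimum, by 1.4 kcal/mol. The next level has another functional and another basis set. In electronic energy in the gas phase, the change from B3LYP-D3(BJ)/def2-SVP to M06-2X/def2-TZVP//B3LYP-D3(BJ)/def2-SVP lowers the barrier, counted from the reactant at its lowest located minimum, by 1.2 kcal/mol. The remaining level has the basis set of the geometry's own level and another functional. In electronic energy in the gas phase, the change from B3LYP-D3(BJ)/def2-SVP to ωB97X-D/def2-SVP//B3LYP-D3(BJ)/def2-SVP raises the barrier, counted from the reactant at its lowest located minimum, by 8.1 kcal/mol.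

Now the barriers themselves, in the same order. My starting point is a 57.0 kcal/mol barrier in electronic energy above the reactant at its lowest located minimum at B3LYP-D3(BJ)/def2-SVP in the gas phase. With the dispersion term left out, I have a 58.5 kcal/mol barrier in electronic energy above the reactant at its lowest located minimum at B3LYP/def2-SVP//B3LYP-D3(BJ)/def2-SVP in the gas phase. Next in my order comes a 55.9 kcal/mol barrier in electronic energy above the reactant at its lowest located minimum at M06-2X/def2-TZVP//B3LYP-D3(BJ)/def2-SVP in the gas phase. My final entry is a 65.1 kcal/mol barrier in electronic energy above the reactant at its lowest located minimum at ωB97X-D/def2-SVP//B3LYP-D3(BJ)/def2-SVP in the gas phase.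

That leaves the two sides of the drawing: the ketone on the left, carbon monoxide and the diene on the right. I keep the same order. I begin with a reaction energy of 34.2 kcal/mol in electronic energy between the separate, relaxed molecules of the two sides at B3LYP-D3(BJ)/def2-SVP in the gas phase. With the dispersion term left out, I have a reaction energy of 31.3 kcal/mol in electronic energy between the separate, relaxed molecules of the two sides at B3LYP/def2-SVP//B3LYP-D3(BJ)/def2-SVP in the gas phase. Next comes a reaction energy of 26.3 kcal/mol in electronic energy between the separate, relaxed molecules of the two sides at M06-2X/def2-TZVP//B3LYP-D3(BJ)/def2-SVP in the gas phase. I close the list with a reaction energy of 37.4 kcal/mol in electronic energy between the separate, relaxed molecules of the two sides at ωB97X-D/def2-SVP//B3LYP-D3(BJ)/def2-SVP in the gas phase.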